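`CC(C)(C)[CH:9]=[N+:4]=[N-:8].c1cc([C:3]#[CH:6])co1`

One position varies in this series: the group on C3 of the alkyne. Four groups are tried there: 3-furyl, oxazol-2-yl, 1,3-dioxolan-2-yl and 4-pyridyl. The partner stays the same every time, the diazo compound `CC(C)(C)C=[N+]=[N-]`: one carbon carrying a tert-butyl group and a hydrogen, joined to a chain of two nitrogens. The 3-furyl member, drawn with labels on the reacting atoms, is `CC(C)(C)[CH:9]=[N+:4]=[N-:8].c1cc([C:3]#[CH:6])co1>>CC(C)(C)[C@H:9]1[N:4]=[N:8][C:3](c2ccoc2)=[CH:6]1`.

Reading that line for later. C9 is the diazo carbon, N4 the middle nitrogen and N8 the end nitrogen. On the alkyne, C3 carries the group and C6 carries a hydrogen. Two bonds form in the same step, C9-C6 and N8-C3. At the transition state the reacting atoms form a ring of five atoms. In the product, C9 is a saturated carbon that still holds the tert-butyl group and its hydrogen. C9-N4 drops to a single bond, and C6-C3 drops to a double bond. The labels mean the same thing in all four members, which saves me some bookkeeping.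

Now the alkynes themselves. Besides the 3-furyl one, `[CH:6]#[C:3]c1ccoc1`, there are `[CH:6]#[C:3]c1ncco1`, `[CH:6]#[C:3]C1OCCO1` and `[CH:6]#[C:3]c1ccncc1`. The varied group hangs directly on C3, a reacting atom, the one that takes the new bond to N8. C6 is one bond away from the group. All four groups are rings attached through a ring carbon. Three of these rings have five atoms, and the 4-pyridyl ring has six.

The better cut, I think, is by the neighbours of the carbon attached to C3. In oxazol-2-yl that carbon sits between a ring oxygen and a ring nitrogen. In 1,3-dioxolan-2-yl it sits between two ring oxygens. Those two members make one pair. In 3-furyl and 4-pyridyl its ring neighbours are both carbons: the furyl oxygen is two bonds from it, and the pyridyl nitrogen is three bonds away, straight across the ring. Those make the second pair. One more thing to remember: the 1,3-dioxolan-2-yl ring is drawn saturated, with a hydrogen on the attached carbon, while the other three rings are drawn with double bonds.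

The drawings leave the real questions open. How high is each barrier? What else changes from member to member along with it: how far the new bonds have come, the charges on the alkyne carbons, the reaction energy?

Barriers first. A note for later: what follows is electronic energy at ωB97M-V/def2-TZVP on geometries from B3LYP-D3(BJ)/def2-SVP in the gas phase, with each barrier counted from the complex of the two partners, wherever nothing else is named. Taking one member from each pair, the barrier in electronic energy above the complex of the two partners at ωB97M-V/def2-TZVP//B3LYP-D3(BJ)/def2-SVP in the gas phase for the oxazol-2-yl member, 16.4 kcal/mol, is lower than that for the 3-furyl member, 18.5 kcal/mol. The two remaining members go side by side: the barrier in electronic energy above the complex of the two partners at ωB97M-V/def2-TZVP//B3LYP-D3(BJ)/def2-SVP in the gas phase for the 1,3-dioxolan-2-yl member, 16.8 kcal/mol, and that for the 4-pyridyl member, 17.5 kcal/mol, are about the same. The whole window is a range of 2.1 kcal/mol between the lowest and the highest value of the barrier in electronic energy above the complex of the two partners at ωB97M-V/def2-TZVP//B3LYP-D3(BJ)/def2-SVP in the gas phase in the series. Beside it I note a range of 1.5 kcal/mol between the lowest and the highest value of the barrier in electronic energy above the complex of the two partners at B3LYP-D3(BJ)/def2-SVP in the gas phase in the series.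

Next, one quantity at a time, beginning with the transition state. Another note for later: bond orders are Wiberg bond orders in the IAO basis and charges are IAO charges, at B3LYP-D3(BJ)/def2-SVP. Where on the path does the saddle point sit? In the calculation, the transition state is early in all four members.

How long is C9-C6, the new bond at the diazo carbon, in each member? In rising order of the length of C9-C6 at the transition state: the 4-pyridyl member, 2.18 Å, and the oxazol-2-yl member, 2.19 Å, about the same; the 3-furyl member, 2.24 Å, and the 1,3-dioxolan-2-yl member, 2.26 Å, about the same. And N8-C3, the new bond at the carbon with the group? In rising order of the length of N8-C3 at the transition state: the 1,3-dioxolan-2-yl member, 2.35 Å; the 3-furyl member, 2.41 Å; the 4-pyridyl member, 2.51 Å, and the oxazol-2-yl member, 2.51 Å, about the same.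

For the oxazol-2-yl member, which of the two new bonds has come further? C9-C6 is further along than N8-C3 at the transition state of the oxazol-2-yl member. The 4-pyridyl member gets the same question, and at the transition state of the 4-pyridyl member, N8-C3 is less advanced than C9-C6.

Then the charges on the two alkyne carbons, compared across the members. What does C6, the carbon with the hydrogen, carry? In rising order of the charge on C6 at the transition state: the 3-furyl member, -0.25 e, and the 1,3-dioxolan-2-yl member, -0.24 e, and the 4-pyridyl member, -0.23 e, about the same; the oxazol-2-yl member, -0.20 e. And C3, the carbon with the group? In rising order of the charge on C3 at the transition state: the 1,3-dioxolan-2-yl member, -0.11 e; the oxazol-2-yl member, -0.08 e, and the 3-furyl member, -0.07 e, and the 4-pyridyl member, -0.07 e, about the same.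

One quantity is left, and it belongs to the two ends of the path. Does the reaction energy go along with the barrier here? In rising order of the reaction energy in electronic energy between the minima at the two ends of the path at ωB97M-V/def2-TZVP//B3LYP-D3(BJ)/def2-SVP in the gas phase: the 1,3-dioxolan-2-yl member, -57.1 kcal/mol, and the oxazol-2-yl member, -57.0 kcal/mol, about the same; the 4-pyridyl member, -55.2 kcal/mol, and the 3-furyl member, -54.8 kcal/mol, about the same. Among the four members, in every pair that differs in both, the lower barrier in electronic energy above the complex of the two partners at ωB97M-V/def2-TZVP//B3LYP-D3(BJ)/def2-SVP in the gas phase goes with the lower reaction energy between the minima at the two ends of the path.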